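`[Cl:1][C:4][Cl:6].CC[C:7]#[C:9]c1ccccc1OC>>CC[C:7]1=[C:9](c2ccccc2OC)[C:4]1([Cl:1])[Cl:6]`

`[Cl:1][C:4][Cl:6].CC[C:7]#[C:9]COC(C)=O>>CC[C:7]1=[C:9](COC(C)=O)[C:4]1([Cl:1])[Cl:6]`

Taken from left to right as drawn, the one reaction is an addition of a singlet carbene to an alkyne (a cyclopropene forms) and so is the other.

Swap one group on C9 and the 2-methoxyphenyl member becomes the acetoxymethyl member. The left-hand side of each reaction holds two molecules: the carbene, a carbon C4 carrying Cl1 and Cl6, and an alkyne with C7 and C9 as its triple-bonded carbons and an ethyl group on C7. The right-hand side of each holds one molecule, with a three-membered ring of C4, C7 and C9 and with Cl1 and Cl6 on C4. The right-hand side has two bonds that the left-hand side lacks, C4-C7 and C4-C9. C7-C9 is a triple bond on the left-hand side and a double bond on the right-hand side. As drawn, no bond is gone outright.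

The changed group stands directly on C9, an atom whose bonds change, on both sides of each reaction. In the 2-methoxyphenyl member, C9 carries a benzene ring through one of the ring's carbons, and the methoxy group sits further off, on the neighbouring ring carbon. In the acetoxymethyl member, C9 carries a methylene carbon, that carbon carries the oxygen of an acetate ester, and the ester's carbonyl carbon stands one atom beyond that oxygen. On the right-hand side, the group is attached to a member of the new three-membered ring, next to C4 and C7.

The level B3LYP-D3(BJ)/def2-SVP and electronic energy are common to the four reaction energies; in the solvent model no structure is relaxed again: reactants and products stand as optimised in the gas phase; which member has the lower, that is the more negative, reaction energy is said only for differences above 1.0 kcal/mol; a reaction energy is, for both members, the difference between the separate, relaxed molecules of the two sides, left-hand side subtracted from right-hand side.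

Taken in the gas phase, the reaction energy is -78.0 kcal/mol in the 2-methoxyphenyl member's case and -76.4 kcal/mol in the acetoxymethyl member's; the two differ by 1.6 kcal/mol, with the 2-methoxyphenyl member the lower.

In a conductor-like polarizable continuum model of acetonitrile the reaction energy of the 2-methoxyphenyl member is -76.9 kcal/mol and that of the acetoxymethyl member -74.9 kcal/mol: a difference of 2.0 kcal/mol, and the 2-methoxyphenyl member lies lower.

The acetoxymethyl member's reaction energy less the 2-methoxyphenyl member's equals the energy of an exchange on paper, in which the acetoxymethyl member's reaction runs forwards and the 2-methoxyphenyl member's backwards.

The step from the gas phase to the conductor-like model of acetonitrile changes the reaction energy of the 2-methoxyphenyl member by +1.1 kcal/mol and that of the acetoxymethyl member by +1.5 kcal/mol; with its sign, the difference is +1.6 kcal/mol before and +2.0 kcal/mol after the change, 0.4 kcal/mol apart.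

For this class the count runs over 177 pairs, which draw on 135 reactions: the median sizes are 0.4 kcal/mol for the shift of a reaction energy and 0.3 kcal/mol for the change of a difference; in eight pairs out of ten the change stays at 0.7 kcal/mol or less; a lower member can be named in the gas phase in 79 pairs: in the conductor-like model of acetonitrile the same member is lower in 67, the other in none, and the call is too close in 12; that count includes this pair.

If the pair is a new one of this class, the difference in the gas phase serves as the estimate in the conductor-like model of acetonitrile, to within 0.7 kcal/mol eight times out of ten; the lower member stays the lower in 67 of 79 pairs that can be ranked; one reaction energy alone shifts by 0.4 kcal/mol in the median, more than the 0.3 kcal/mol of a difference but short of double; agreement between the two settings is counted; the accuracy of the continuum model is a separate matter.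

Carried over unchanged, this pair's difference would be off by 0.4 kcal/mol, within the 0.7 kcal/mol allowed; and the 2-methoxyphenyl member keeps the lower reaction energy from the gas phase to the conductor-like model of acetonitrile.

How often such an estimate holds was counted on some computed cases of the class; for further cases it may hold less often.

For steps of this kind the more reliable ωB97M-V/def2-TZVP puts the gas-phase reaction energy about 6 kcal/mol higher than B3LYP-D3(BJ)/def2-SVP does.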